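`Br/[CH:6]=[CH:1]/[CH:9]=[CH2:5].c1cc(C[CH:3]=[O:8])ccn1`

The bonds we have to make are C5-C3 and C6-O8, and the step that calls for them is `Br/[CH:6]=[CH:1]/[CH:9]=[CH2:5].c1cc(C[CH:3]=[O:8])ccn1>>Br[C@H:6]1[CH:1]=[CH:9][CH2:5][C@@H:3](Cc2ccncc2)[O:8]1`. Let us walk along the chain from left to right. C6 carries the bromine and is double-bonded to C1; C1 is joined to C9, and C9 is double-bonded to the methylene end C5. In the other molecule, C3 is the aldehyde carbon, double-bonded to O8, and a methylene group links it to the pyridine ring.

Besides the two new bonds, we have to rewrite the chain and the aldehyde group. C1-C6 drops to a single bond, C5-C9 drops to a single bond, C3-O8 drops to a single bond, and C9-C1 rises to a double bond. C6, C1, C9, C5, C3 and O8 make up a six-membered ring in the product, with the bromine on C6 and the pyridine-bearing methylene group on C3. The step drawn here, read from left to right, is a hetero-Diels-Alder reaction of a diene with a heterodienophile.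

We locate the saddle point at B3LYP-D3(BJ)/def2-SVP, and the minima on both sides are optimised at that same level. At the saddle point the reacting atoms form a ring of six atoms, and the shape is endo. The other two levels on our board, PBE0-D3(BJ)/def2-SVP and ωB97M-V/def2-TZVP, are single points on those structures.

Our questions are plain. How high is this barrier at each level? How far does the number differ from level to level, and with what sign? And what is the reaction energy at each of them?

The setting, unless another is named: electronic energy, B3LYP-D3(BJ)/def2-SVP, the gas phase, with a barrier measured from the separated molecules. We begin with the level that shares its basis set with the geometry's own. With B3LYP-D3(BJ)/def2-SVP as the reference, PBE0-D3(BJ)/def2-SVP//B3LYP-D3(BJ)/def2-SVP gives a barrier, counted from the separated molecules, that is 1.8 kcal/mol lower, in electronic energy in the gas phase. The remaining level has a basis set of its own. With B3LYP-D3(BJ)/def2-SVP as the reference, ωB97M-V/def2-TZVP//B3LYP-D3(BJ)/def2-SVP gives a barrier, counted from the separated molecules, that is 6.4 kcal/mol higher, in electronic energy in the gas phase.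

Now we write up the barriers themselves, in that same order. One set of structures, the saddle point and the minima on both sides as optimised at B3LYP-D3(BJ)/def2-SVP, gives a barrier in electronic energy above the separated molecules in the gas phase of 15.9 kcal/mol at B3LYP-D3(BJ)/def2-SVP, 14.1 kcal/mol at PBE0-D3(BJ)/def2-SVP and 22.3 kcal/mol at ωB97M-V/def2-TZVP.

That leaves the two ends of the path, and we keep the same order on the board. We begin with a reaction energy of -31.1 kcal/mol in electronic energy between the separate, relaxed molecules of the two sides at B3LYP-D3(BJ)/def2-SVP in the gas phase. Beside it we write a reaction energy of -38.0 kcal/mol in electronic energy between the separate, relaxed molecules of the two sides at PBE0-D3(BJ)/def2-SVP//B3LYP-D3(BJ)/def2-SVP in the gas phase. The remaining entry is a reaction energy of -29.6 kcal/mol in electronic energy between the separate, relaxed molecules of the two sides at ωB97M-V/def2-TZVP//B3LYP-D3(BJ)/def2-SVP in the gas phase.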